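In `CC(=O)OC[c:7]1[c:11]([O:5][CH2:8][CH:3]=[CH2:1])cc[cH:4][cH:2]1>>CC(=O)OC[C@@:7]1([CH2:1][CH:3]=[CH2:8])[C:11](=[O:5])C=C[CH:4]=[CH:2]1`, the bond C7-C1 has to be made and the bond O5-C8 has to be broken. C7 is the ring carbon that carries the side chain with the ester group, its neighbour C11 carries O5, and O5 holds the allyl chain of C8, C3 and C1 through C8. The new bond joins C7 to the other end of that chain, so the allyl chain arrives on the ring with its ends exchanged. In the same step, C11-O5 rises to a double bond, C8-C3 rises to a double bond, and C3-C1 drops to a single bond. C7 ends up with four bonds to carbon, and the ring of the reactant appears in the product as a cyclic ketone.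

As drawn, from left to right, this step is a Claisen-type [3,3]-sigmatropic rearrangement of an allyl vinyl or allyl aryl ether, sulfide or amine. How high is the saddle point between these two structures, and how does the number change with the kind of energy and with the starting point of the count? Energies are given in electronic energy at ωB97M-V/def2-TZVP//B3LYP-D3(BJ)/def2-SVP in the gas phase, unless something else is named, and a barrier is counted from the reactant at its lowest located minimum. For this step the calculation gives a barrier of 40.1 kcal/mol in electronic energy above the reactant at its lowest located minimum at ωB97M-V/def2-TZVP//B3LYP-D3(BJ)/def2-SVP in the gas phase.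

Zero-point energy is the vibrational energy that each normal mode retains at absolute zero. With this term included, the step has a barrier of 38.7 kcal/mol in electronic energy with zero-point energy above the reactant at its lowest located minimum at ωB97M-V/def2-TZVP//B3LYP-D3(BJ)/def2-SVP in the gas phase. Going from electronic energy to electronic energy with zero-point energy at B3LYP-D3(BJ)/def2-SVP in the gas phase lowers the barrier, counted from the reactant at its lowest located minimum, by 1.4 kcal/mol. Enthalpy is the next kind, with a barrier of 38.3 kcal/mol in enthalpy above the reactant at its lowest located minimum at ωB97M-V/def2-TZVP//B3LYP-D3(BJ)/def2-SVP in the gas phase. Going from electronic energy to enthalpy at B3LYP-D3(BJ)/def2-SVP in the gas phase lowers the barrier, counted from the reactant at its lowest located minimum, by 1.8 kcal/mol. Free energy follows, and the step then has a barrier of 39.6 kcal/mol in free energy (harmonic, 1 atm) above the reactant at its lowest located minimum at ωB97M-V/def2-TZVP//B3LYP-D3(BJ)/def2-SVP in the gas phase. Going from electronic energy to free energy (harmonic, 1 atm) at B3LYP-D3(BJ)/def2-SVP in the gas phase moves the barrier, counted from the reactant at its lowest located minimum, by 0.5 kcal/mol, which counts as about the same. A separate treatment of the low modes gives a barrier of 39.3 kcal/mol in free energy (low modes after Grimme, 1 atm) above the reactant at its lowest located minimum at ωB97M-V/def2-TZVP//B3LYP-D3(BJ)/def2-SVP in the gas phase. Going from electronic energy to free energy (low modes after Grimme, 1 atm) at B3LYP-D3(BJ)/def2-SVP in the gas phase moves the barrier, counted from the reactant at its lowest located minimum, by 0.8 kcal/mol, which counts as about the same. A change of standard state gives a barrier of 39.6 kcal/mol in free energy (harmonic, 1 M) above the reactant at its lowest located minimum at ωB97M-V/def2-TZVP//B3LYP-D3(BJ)/def2-SVP in the gas phase and a barrier of 39.3 kcal/mol in free energy (low modes after Grimme, 1 M) above the reactant at its lowest located minimum at ωB97M-V/def2-TZVP//B3LYP-D3(BJ)/def2-SVP in the gas phase.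

From where is the climb counted? All barriers so far share one zero. The path has a starting point of its own, which gives a barrier of 39.1 kcal/mol in electronic energy above the minimum at the reactant end of the path at ωB97M-V/def2-TZVP//B3LYP-D3(BJ)/def2-SVP in the gas phase.

Where does the step lead? The path ends with a reaction energy of 13.0 kcal/mol in electronic energy between the minima at the two ends of the path at B3LYP-D3(BJ)/def2-SVP in the gas phase. The step has a reaction energy of 11.2 kcal/mol in electronic energy between the minima at the two ends of the path at ωB97M-V/def2-TZVP//B3LYP-D3(BJ)/def2-SVP in the gas phase.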